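The question is which bonds change in the step `CO/[CH:1]=[CH:7]/COC/[CH:2]=[C:3](\C(F)(F)F)[CH:5]=[CH2:4]>>CO[C@@H:1]1[CH2:4][CH:5]=[C:3](C(F)(F)F)[C@H:2]2COC[C@H:7]21` and how high its barrier stands.

C1 bears the methoxy group and is doubly bonded to C7, so these two carbons make up an enol ether. C7 carries a methylene group, which leads through the ether oxygen and a second methylene group to C2. That tether of three atoms links the two reacting parts of one molecule, so the reaction is intramolecular. C2 is doubly bonded to C3, C3 carries the trifluoromethyl group and is singly bonded to C5, and C5 is doubly bonded to the terminal methylene carbon C4. The four carbons C2, C3, C5 and C4 thus make up a conjugated diene, with the trifluoromethyl group on the inner carbon C3 and the tether on the diene end C2.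

Reading the product against the reactant gives the changes. C4 is now joined to C1, and C2 to C7, so C4-C1 and C2-C7 are the two new bonds, and no bond breaks. C1-C7 drops to a single bond. In the diene, C4-C5 drops to a single bond, C3-C2 drops to a single bond, and C5-C3 rises to a double bond. The one double bond of the new carbocycle therefore stands between C3 and C5, with the trifluoromethyl group on C3. The carbons C1, C7, C2, C3, C5 and C4 make up that six-membered carbocycle. The tether closes a second ring: C2, C7, the two methylene carbons and the ether oxygen make a five-membered ring. C4 is now a ring methylene group next to C1, which keeps the methoxy group. C1, C2 and C7 are drawn as stereocentres, each with one hydrogen. All six bond changes belong to the same step, with a single transition state between reactant and product, and the height of that transition state remains to be found.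

Each number in a solvent rests on single points at the gas-phase geometries, in electronic energy at B3LYP-D3(BJ)/def2-SVP, and is set against the gas phase; the barrier is counted from the minimum at the reactant end of the path; up to 0.5 kcal/mol counts as about the same. The calculation finds a barrier of 23.7 kcal/mol in the gas phase. In acetonitrile the conductor-like model lowers the barrier by 1.3 kcal/mol and SMD lowers it by 1.4 kcal/mol. In toluene the conductor-like model lowers the barrier by 0.6 kcal/mol and SMD lowers it by 0.6 kcal/mol. In the conductor-like model the barrier comes out 0.7 kcal/mol lower in acetonitrile than in toluene. The charges are IAO charges. The labelled atoms are the carbons C1, C2, C3, C4, C5 and C7 as drawn: C4-C1 and C2-C7 form, C5-C3 rises to a double bond, and C4-C5, C3-C2 and C1-C7 each drop to a single bond. The labelled atoms bear about as much charge, whatever its sign, at the transition state as at the reactant end of the path. Take 100 steps computed alike whose labelled atoms bear about as much charge, signs aside, at the transition state: acetonitrile in the conductor-like model lowers the barrier in 46 of them, leaves it about the same in 36 and raises it in 18; this step is among the 46 with the lower barrier; in SMD acetonitrile lowers this step's barrier.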